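Which bonds are made and which are lost, and between which labelled atoms, in the step `C[C:1]1=[CH:8][C:2](=O)[C@@:4]1(C)Cl>>C/[C:1]([CH:8]=[C:2]=O)=[C:4](\C)Cl`? As drawn, from left to right, this step is an electrocyclic ring opening of a cyclobutenone to a vinylketene. C4 carries a methyl group and a chlorine atom, and its two ring neighbours are C1 and the carbonyl carbon C2. C1 bears a methyl group, and C8, which lies between C1 and C2, bears one hydrogen. The reactant is a single four-membered ring that holds a ketone and one carbon-carbon double bond. The product is an open chain with a ketene at one end. C2-C4 breaks. C1-C4 rises to a double bond, C8-C1 drops to a single bond, and C2-C8 rises to a double bond. C4 is drawn as a stereocentre in the reactant and is an alkene carbon in the product. C2 is the ketene carbon bonded to oxygen. Each reaction energy is taken between the reactant and the product, each at its lowest located minimum; the geometries come from B3LYP-D3(BJ)/def2-SVP and stay the same at both levels; the energies are electronic, in the gas phase. The reaction energy of this step is -1.2 kcal/mol at B3LYP-D3(BJ)/def2-SVP, -3.0 kcal/mol at B3LYP-D3(BJ)/def2-TZVP: a shift of -1.8 kcal/mol. In this class, with 919 steps counted, the median shift is -1.8 kcal/mol, with eight of ten between -2.9 kcal/mol and -0.7 kcal/mol; this step is among those counted and lies inside that span. For a further step in this class, take 1.8 kcal/mol off its reaction energy at B3LYP-D3(BJ)/def2-SVP to estimate the one at B3LYP-D3(BJ)/def2-TZVP, usually to within 1.1 kcal/mol (how far the span above reaches from its median); what the margin covers is the shift's spread among the counted steps, not the error of either level. Worked on this step, -1.2 kcal/mol less 1.8 kcal/mol makes -3.0 kcal/mol: the value at B3LYP-D3(BJ)/def2-TZVP, to the tenth.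

How often such an estimate holds was counted on some computed cases of the class; for further cases it may hold less often.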